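In `C/[CH:2]=[CH:10]\OC(F)(F)F.C1CC1[C:6](=[O:5])[O:4][OH:8]>>C[C@H:2]1[C@@H:10](OC(F)(F)F)[O:8]1.C1CC1[C:6]([OH:5])=[O:4]` I have to make C2-O8, C10-O8 and H8-O5, and I have to break O8-H8 and O8-O4. I read the rest off the drawing. O8 starts on O4 and carries H8. O8 ends bonded to both C2 and C10, so a three-membered ring closes. C2 holds a methyl group. C10 holds the trifluoromethoxy group. H8 ends on O5. C2-C10 drops to a single bond. C6-O5 drops to a single bond as well, and O4-C6 rises to a double bond. The three-membered carbon ring on C6 stays untouched.

As drawn, from left to right, this step is an epoxidation of an alkene by a peracid (the Prilezhaev reaction).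

Now the structures behind the energies. The saddle point and the minima on both sides were optimised at B3LYP-D3(BJ)/def2-SVP, in gas phase. Every other level is a single point on those geometries. I have three questions. How high is the barrier at the geometry's own level? What do the other levels give for this one saddle point? How far does each of them stand from the geometry's own number?

I fix the convention before any energy: unless something else is named, barriers are counted from the separated molecules and given in electronic energy, in the gas phase, at B3LYP-D3(BJ)/def2-SVP.

I begin at the geometry's own level, where the step has a barrier that comes to 12.6 kcal/mol in electronic energy above the separated molecules at B3LYP-D3(BJ)/def2-SVP in the gas phase. Now I take the other levels one at a time. The next one gives the step a barrier that comes to 17.7 kcal/mol in electronic energy above the separated molecules at B3LYP/def2-SVP//B3LYP-D3(BJ)/def2-SVP in the gas phase. I change the basis set, and the step has a barrier that comes to 11.1 kcal/mol in electronic energy above the separated molecules at B3LYP-D3(BJ)/6-31G(d)//B3LYP-D3(BJ)/def2-SVP in the gas phase. Then I turn to a different functional and a different basis set, which give a barrier that comes to 24.8 kcal/mol in electronic energy above the separated molecules at ωB97M-V/def2-TZVP//B3LYP-D3(BJ)/def2-SVP in the gas phase. The remaining level gives the step a barrier that comes to 24.8 kcal/mol in electronic energy above the separated molecules at ωB97X-D/def2-TZVP//B3LYP-D3(BJ)/def2-SVP in the gas phase.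

What about the two sides of the reaction? I take the levels in the same order. The geometry's own level has a reaction energy of -50.9 kcal/mol in electronic energy between the separate, relaxed molecules of the two sides at B3LYP-D3(BJ)/def2-SVP in the gas phase. Next comes a reaction energy of -50.9 kcal/mol in electronic energy between the separate, relaxed molecules of the two sides at B3LYP/def2-SVP//B3LYP-D3(BJ)/def2-SVP in the gas phase. After that I have a reaction energy of -49.1 kcal/mol in electronic energy between the separate, relaxed molecules of the two sides at B3LYP-D3(BJ)/6-31G(d)//B3LYP-D3(BJ)/def2-SVP in the gas phase. The step then carries a reaction energy of -53.1 kcal/mol in electronic energy between the separate, relaxed molecules of the two sides at ωB97M-V/def2-TZVP//B3LYP-D3(BJ)/def2-SVP in the gas phase. The remaining level gives a reaction energy of -53.7 kcal/mol in electronic energy between the separate, relaxed molecules of the two sides at ωB97X-D/def2-TZVP//B3LYP-D3(BJ)/def2-SVP in the gas phase.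

Last come the shifts, each one set against the geometry's own barrier. I keep the same order here too. From B3LYP-D3(BJ)/def2-SVP to B3LYP/def2-SVP//B3LYP-D3(BJ)/def2-SVP the barrier, counted from the separated molecules, rises by 5.1 kcal/mol; both barriers are in electronic energy in the gas phase. I take the change of basis set next. From B3LYP-D3(BJ)/def2-SVP to B3LYP-D3(BJ)/6-31G(d)//B3LYP-D3(BJ)/def2-SVP the barrier, counted from the separated molecules, falls by 1.5 kcal/mol; both barriers are in electronic energy in the gas phase. Two levels remain, and I take them one at a time. From B3LYP-D3(BJ)/def2-SVP to ωB97M-V/def2-TZVP//B3LYP-D3(BJ)/def2-SVP the barrier, counted from the separated molecules, rises by 12.2 kcal/mol; both barriers are in electronic energy in the gas phase. Now the final one. From B3LYP-D3(BJ)/def2-SVP to ωB97X-D/def2-TZVP//B3LYP-D3(BJ)/def2-SVP the barrier, counted from the separated molecules, rises by 12.2 kcal/mol; both barriers are in electronic energy in the gas phase.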